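In `CC(=O)[N-:9][N+:5](C)=[CH2:1]`, an acetyl group sits on N9, which bears the formal negative charge, and a methyl group sits on N5, which bears the formal positive charge and a double bond to the methylene carbon C1. In `CO/[CH:6]=[CH:8]/C`, a methoxy group sits on C6 and a methyl group on C8. Each of these two carbons also bears one hydrogen, and the methoxy and methyl groups stand trans across the double bond. The reaction as drawn is `CC(=O)[N-:9][N+:5](C)=[CH2:1].CO/[CH:6]=[CH:8]/C>>CO[C@@H:6]1[CH2:1][N:5](C)[N:9](C(C)=O)[C@H:8]1C`. As drawn, from left to right, this step is a 1,3-dipolar cycloaddition of an azomethine imine to an alkene. Two bonds form: C1-C6 and N9-C8. C1-N5 drops to a single bond, and C6-C8 drops to a single bond. The methylene carbon C1 comes to link N5 to the methoxy-bearing carbon C6, and the acetyl-bearing nitrogen N9 is joined to the methyl-bearing carbon C8. The product `CO[C@@H:6]1[CH2:1][N:5](C)[N:9](C(C)=O)[C@H:8]1C` is a neutral five-membered ring of three carbons and two adjacent nitrogens. C6 and C8 are drawn in it as stereocentres. Every structure stays as optimised in the gas phase; a solvent model changes the energy alone; one level serves throughout, B3LYP-D3(BJ)/def2-SVP, and the energies are electronic; as its zero a barrier has the separated molecules. This step's barrier stands at 12.7 kcal/mol in the gas phase and at 13.9 kcal/mol in a conductor-like polarizable continuum model of toluene: a change of +1.2 kcal/mol. In the class as counted, 222 steps, a median shift of +1.6 kcal/mol is found, and a span of +0.8 kcal/mol to +2.6 kcal/mol for eight of ten; this step belongs to those counted and lies within that span. As for a further step of this class, the class's rule gives that step's barrier in the conductor-like model of toluene as the one in the gas phase plus 1.6 kcal/mol, plus or minus 1.0 kcal/mol, the farthest that the span runs from its median; what the margin covers is the shift's spread among the counted steps, not a model's error; the margin of this class is larger than half of its median shift (1.0 kcal/mol against 1.6 kcal/mol): in eight of ten counted steps the barrier shifts the same way, by +0.8 kcal/mol at one end and +2.6 kcal/mol at the other. Carried out on this step, the rule gives 12.7 kcal/mol plus 1.6 kcal/mol, that is 14.3 kcal/mol, while the conductor-like model of toluene gives 13.9 kcal/mol, so that 0.4 kcal/mol lies between the two, inside the margin; had nothing been added, 1.2 kcal/mol would lie between the two. The transition state computed for this step is the endo one. Endo and exo go by the alkene's methyl group here, and not by its ether group.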